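What the forecaster had in front of it was a drawing: the structures at both ends, the list of bonds that change, the level and the medium. It saw no number of the calculation. The step as drawn is `O=[C:4]=[CH:8]/[CH:2]=[C:5](/c1ccc(C(F)(F)F)cc1)[CH:7]=[CH2:6]>>O=[C:4]1[CH2:6][CH:7]=[C:5](c2ccc(C(F)(F)F)cc2)[CH:2]=[CH:8]1`.

As drawn, from left to right, this step is a six-electron ring closure of a dienylketene to a cyclohexa-2,4-dienone.

Read the left side from the oxygen. The ketene carbon C4 is bonded to the oxygen and to C8. C8 is bonded to C2, C2 to C5, C5 to C7, and C7 to the terminal methylene carbon C6. C5 carries an aryl ring with a trifluoromethyl group at its para position. The drawing has double bonds at C4-C8, C2-C5 and C7-C6. On the right side C4 is joined to C6. The product ring has six members, with a carbonyl group as one of them. C4-C6 is the one new bond. C8-C2 rises to a double bond, and C5-C7 rises to a double bond. C4-C8 drops to a single bond, C2-C5 drops to a single bond, and C7-C6 drops to a single bond.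

The forecaster reasoned that the ketene end would make this closure easier than that of a plain all-carbon triene. It thought the ketene carbon C4 would be electrophilic, with an in-plane orbital well placed for overlap. It reasoned that the terminal alkene carbon C6 could reach toward C4 with less distortion of the chain than an ordinary triene needs. The forecaster judged that the aryl group on C5 would help only somewhat, since it stood at neither reacting end. It expected the remote trifluoromethyl group to change little. The forecaster expected the conjugated ring product to be considerably more stable than the ketene, and that the step would be strongly exergonic. The forecaster concluded that the barrier would lie below that of a plain triene and above that of a barrierless addition. It expected the forming bond C4-C6 to be rather long at the transition state, with the ring still fairly open. It pictured the transition state as central, with the exergonicity balanced by the geometric reorganization required.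

Now to the optimised structures. The saddle point of the closure has a single imaginary frequency of 487i cm-1. The path runs in one stage.

For the new ring bond, the calculation has C4-C6 at 2.19 Å at the transition state. The forecast of 2.20 Å for C4-C6 came out 0.01 Å too long, which counts as a hit. The finished ring has C4-C6 at 1.53 Å at the product end of the path.

Lengths tell part of the story, and the bonds of the chain need a measure of their own. By bond order is meant the Wiberg bond order in the IAO basis, by charge the IAO charge, at B3LYP-D3(BJ)/def2-SVP. Two links of the chain show a bond order of 1.31 for C8-C2 at the transition state and a bond order of 1.21 for C5-C7. Three further links stand at a bond order of 1.43 for C4-C8, a bond order of 1.48 for C2-C5 and a bond order of 1.61 for C7-C6. The new ring bond shows a bond order of 0.28 for C4-C6. C4-C6 has covered 28% of the way to its product bond order. As for where the saddle point sits along the path, the blind forecast that the transition state would be central does not hold: the saddle point is early.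

Charges on the two ends of the new bond come next. The ketene carbon carries 0.45 e on C4 at the reactant end of the path and 0.40 e on C4 at the transition state. The methylene carbon carries -0.28 e on C6 at the reactant end of the path and -0.32 e on C6 at the transition state.

That leaves the energies, and a chemist planning this ring closure wants them plainly. What follows is free energy (low modes after Grimme, 1 M) at ωB97M-V/def2-TZVP on geometries from B3LYP-D3(BJ)/def2-SVP in the gas phase wherever nothing else is named, with each barrier counted from the minimum at the reactant end of the path. The closure comes with a -25.8 kcal/mol reaction energy in free energy (low modes after Grimme, 1 M) between the minima at the two ends of the path at ωB97M-V/def2-TZVP//B3LYP-D3(BJ)/def2-SVP in the gas phase.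

The surrounding medium is the next thing to ask about. Going from the gas phase to a conductor-like polarizable continuum model of toluene at B3LYP-D3(BJ)/def2-SVP, in electronic energy, moves the barrier, counted from the minimum at the reactant end of the path, by 0.3 kcal/mol, which counts as about the same. Going from the gas phase to a conductor-like polarizable continuum model of acetonitrile at B3LYP-D3(BJ)/def2-SVP, in electronic energy, moves the barrier, counted from the minimum at the reactant end of the path, by 0.5 kcal/mol, which counts as about the same.

Last comes the height of the barrier itself. On the geometries optimised at B3LYP-D3(BJ)/def2-SVP, the saddle point's and those of the minima on both sides, the barrier in free energy (low modes after Grimme, 1 M) above the minimum at the reactant end of the path in the gas phase comes to 7.6 kcal/mol at B3LYP-D3(BJ)/def2-SVP, 10.4 kcal/mol at M06-2X/6-31G(d), 7.3 kcal/mol at PBE0-D3(BJ)/def2-TZVP, 11.4 kcal/mol at ωB97X-D/6-311+G(d,p) and 11.5 kcal/mol at ωB97M-V/def2-TZVP. The blind forecast of 19.0 kcal/mol for the barrier in free energy (low modes after Grimme, 1 M) above the minimum at the reactant end of the path at ωB97M-V/def2-TZVP//B3LYP-D3(BJ)/def2-SVP in the gas phase came out 7.5 kcal/mol too high.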